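Let us put on the board what the forecaster could see, and what not. It saw the drawn structures, the list of bonds that change, the level and the medium; it saw no number from the calculation. The reactant is `[H]/N=C(/N=C\C)C(N)=O`, and with labels on the reacting atoms it reads `[H]/N=[C:1](/[N:2]=[CH:7]\[CH3:6])[C:9](N)=O`. The products are `C=CN=C=N` and `NC=O`.

We read the drawing together. C6 is the methyl carbon, and it carries H6. C6 is bonded to C7, C7 to N2, N2 to C1, and C1 to the amide carbon C9. If H6 reaches across to C9, the reacting atoms close a ring of six at the transition state. Along that ring C9-H6 forms. C6-H6 breaks. C9-C1 breaks. C6-C7 rises to a double bond, C7-N2 drops to a single bond, and C1-N2 rises to a double bond. One molecule goes in and two fragments come out.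

Now the reasoning from the structures alone. The forecaster reasoned that a carbon-hydrogen bond and a carbon-carbon single bond have to be given up at once. It reasoned that the return would come only from one new bond to hydrogen and from a cumulated double bond. The forecaster judged the carbonyl carbon to be a poor place for a hydrogen to land. It thought that the imine carbon with its imino nitrogen would help the departing fragment somewhat, but that this help would leave the demand about where it was. From these points the forecaster expected a high barrier.

On geometry, the forecaster pictured the hydrogen roughly midway between its two carbons at the saddle point. It expected the forming bond to be somewhat the longer of the two, since in the forecaster's view the carbonyl carbon would accept the hydrogen reluctantly. The forecaster reasoned that breaking and forming would be roughly balanced, so it expected a central transition state.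

We turn to the optimised structures, and we start with the hydrogen. On the methyl side we find a C6-H6 distance of 1.10 Å at the reactant end of the path, and then a C6-H6 distance of 1.37 Å at the transition state. For this breaking bond, the forecast of 1.38 Å for C6-H6 is 0.01 Å longer than the calculated value and counts as a hit. On the amide side the saddle point has a C9-H6 distance of 1.44 Å, against a C9-H6 distance of 1.12 Å at the product end of the path. The blind forecast of 1.40 Å for C9-H6 at the transition state is 0.04 Å shorter than the calculated value and counts as a hit.

The third bond of the set is the one between the two fragments. Here the calculation finds a C9-C1 distance of 1.53 Å at the reactant end of the path and a C9-C1 distance of 2.19 Å at the transition state. The motion across the saddle point belongs to a single imaginary frequency of 1457i cm-1. Within that mode, C9-H6 makes up 52% of the stretching of the three forming and breaking bonds in the imaginary mode, and C6-H6 makes up 47% of the stretching of the three forming and breaking bonds in the imaginary mode. For the carbon-carbon bond, C9-C1 makes up 1% of the stretching of the three forming and breaking bonds in the imaginary mode.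

How far has each bond come? A word on terms: by bond order is meant the Wiberg bond order in the IAO basis, by charge the IAO charge, at B3LYP-D3(BJ)/def2-SVP. For the hydrogen's new partner, C9-H6 has covered 45% of the way to its product bond order at the transition state. For its old partner, C6-H6 has covered 50% of the way to its product bond order. For the link between the fragments, C9-C1 has covered 70% of the way to its product bond order. Over the set, on average the three forming and breaking bonds stand at 55% of their change in bond order. Where the saddle point lies on the path: the blind forecast that the transition state would be central holds: the saddle point is central.

What remains on the board is the energy, and we need a convention for it: unless something else is named, an energy here is an electronic energy at ωB97M-V/def2-TZVP on geometries from B3LYP-D3(BJ)/def2-SVP in the gas phase, and a barrier is counted from the minimum at the reactant end of the path. From end to end the path has a reaction energy of 20.9 kcal/mol in electronic energy between the minima at the two ends of the path at ωB97M-V/def2-TZVP//B3LYP-D3(BJ)/def2-SVP in the gas phase. How high is the climb, and how does it depend on the functional? On the geometry's own method we have a barrier in electronic energy above the minimum at the reactant end of the path at B3LYP-D3(BJ)/def2-SVP in the gas phase that comes to 63.5 kcal/mol. A second functional yields a barrier in electronic energy above the minimum at the reactant end of the path at M06-2X/def2-TZVP//B3LYP-D3(BJ)/def2-SVP in the gas phase that comes to 68.6 kcal/mol. The third value we write down is a barrier in electronic energy above the minimum at the reactant end of the path at ωB97M-V/def2-TZVP//B3LYP-D3(BJ)/def2-SVP in the gas phase that comes to 70.4 kcal/mol. Set against that number, the blind forecast of 48.0 kcal/mol for the barrier in electronic energy above the minimum at the reactant end of the path at ωB97M-V/def2-TZVP//B3LYP-D3(BJ)/def2-SVP in the gas phase lies 22.4 kcal/mol under the calculated value.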